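What could the forecaster see, and what not? The structures, the bonds that change, the level and the medium lay open to it, while every number of the calculation stayed hidden. The step as drawn is `Fc1cccc([B:5](c2cccc(F)c2)[CH2:7][C:8]#[N:3])c1>>Fc1cccc([B:5](c2cccc(F)c2)[N:3]=[C:8]=[CH2:7])c1`. As drawn, from left to right, this step is a 1,3 shift of boron from carbon to nitrogen in alpha-boryl nitriles.

What does the drawing itself say? On the left, B5 carries two fluorinated aryl rings and the methylene carbon C7, and C7 carries the cyano group made of C8 and N3. On the right, B5 is bonded to N3, and C7 is a methylene end. B5-N3 forms and B5-C7 breaks. C7-C8 is drawn single on the left and double on the right, and C8-N3 is drawn triple on the left and double on the right.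

The forecaster pictured one concerted shift with B5 bonded to C7 and N3 at once. It reasoned that the nitrogen lone pair would donate into the empty orbital on boron, and that the electrons of B5-C7 would pass into the pi system of the cyano group. The forecaster thought the cyano nitrogen would be a weak nucleophile with its lone pair directed away from boron. Reaching boron should therefore demand bending at C8 and stretching of B5-C7. The forecaster reasoned that this distortion and the lost conjugation of the nitrile would make up the barrier, but it was mistaken about the conjugation: the nitrile sits on the saturated carbon C7 and is not conjugated to begin with. It expected B5-C7 to be clearly stretched at the transition state, and it expected B5-N3 to stay longer than a dative bond between boron and nitrogen. The forecaster judged that making and breaking would be comparably advanced, and it expected the product to lie close in energy to the reactant, so it expected a central transition state.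

What has to be known next is the height of the climb. The setting, unless another is named: free energy (low modes after Grimme, 1 atm), ωB97M-V/def2-TZVP//B3LYP-D3(BJ)/def2-SVP, the gas phase, with a barrier measured from the minimum at the reactant end of the path. The path has a single stage. Could a surrounding medium move that height? Two media make the test. The barrier, counted from the reactant at its lowest located minimum, rises by 2.7 kcal/mol on the way from the gas phase into the SMD (solvation model based on density) continuum model of acetonitrile, at B3LYP-D3(BJ)/def2-SVP, in electronic energy. The barrier, counted from the reactant at its lowest located minimum, moves by 0.9 kcal/mol on the way from the gas phase into the SMD (solvation model based on density) continuum model of toluene, at B3LYP-D3(BJ)/def2-SVP, in electronic energy: the two values count as about the same. And how much hangs on the choice of functional? With the saddle point and the minima on both sides kept as optimised at B3LYP-D3(BJ)/def2-SVP, the barrier in free energy (low modes after Grimme, 1 atm) above the minimum at the reactant end of the path in the gas phase comes to 27.0 kcal/mol at B3LYP-D3(BJ)/def2-SVP, 29.0 kcal/mol at B3LYP/6-31G(d), 23.4 kcal/mol at M06-2X/6-31G(d), 27.9 kcal/mol at ωB97X-D/6-311+G(d,p) and 25.6 kcal/mol at ωB97M-V/def2-TZVP. The blind forecast of 28.0 kcal/mol for the barrier in free energy (low modes after Grimme, 1 atm) above the minimum at the reactant end of the path at ωB97M-V/def2-TZVP//B3LYP-D3(BJ)/def2-SVP in the gas phase turned out 2.4 kcal/mol too high. The step closes with a reaction energy of -1.8 kcal/mol in free energy (low modes after Grimme, 1 atm) between the minima at the two ends of the path at ωB97M-V/def2-TZVP//B3LYP-D3(BJ)/def2-SVP in the gas phase.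

What do the distances look like? The optimised structures have B5-C7 at 1.61 Å at the reactant end of the path and B5-C7 at 2.04 Å at the transition state. The forecast of 2.10 Å for B5-C7 turned out 0.06 Å too long, which counts as a hit. The bond on the nitrogen side comes next, with B5-N3 at 1.71 Å and B5-N3 at 1.40 Å at the product end of the path. The blind forecast of 1.85 Å for B5-N3 at the transition state turned out 0.14 Å too long, which counts as a hit.

Is this saddle point a true one, and what moves in it? The calculation finds a single imaginary frequency of 274i cm-1. Of the stretching of the two forming and breaking bonds in the imaginary mode, B5-N3 makes up 21%; of the stretching of the two forming and breaking bonds in the imaginary mode, B5-C7 makes up 79%.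

Distances alone leave the bonding open. By bond order is meant the Wiberg bond order in the IAO basis, by charge the IAO charge, at B3LYP-D3(BJ)/def2-SVP. The saddle point has a bond order of 0.60 for B5-N3 at the transition state and a bond order of 0.45 for B5-C7. Along the carbon chain to nitrogen it has a bond order of 1.37 for C7-C8 and a bond order of 2.20 for C8-N3. Where does the charge sit? The methylene carbon carries -0.41 e on C7 at the reactant end of the path and -0.35 e on C7 at the transition state. Boron carries 0.28 e on B5 at the reactant end of the path and 0.29 e on B5 at the transition state. Nitrogen carries -0.25 e on N3 at the reactant end of the path and -0.24 e on N3 at the transition state.

How far along the way does the saddle point stand? B5-N3 has covered 47% of the way to its product bond order. B5-C7 has covered 59% of the way to its product bond order. On average the two forming and breaking bonds stand at 53% of their change in bond order. The blind forecast that the transition state would be central holds: the transition state is central.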